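`C/[C:2](C[O:3][CH:9]=O)=[N:1]/N`

At the saddle point the reacting atoms N1, C2, O3 and C9 form a ring of four atoms, and every change of bonding in this step takes place within it. The reactant `C/[C:2](C[O:3][CH:9]=O)=[N:1]/N` is a hydrazone whose imine carbon C2 bears a methyl group and a methylene group. That methylene carbon carries O3, and O3 is bonded in turn to the formyl carbon C9. The product `C[C@@:2]1([N:1](N)[CH:9]=O)C[O:3]1` keeps all the atoms and joins them differently. The formyl group now stands on N1, and O3 is bonded to C2. Read off the two drawings, C9-N1 forms, C2-O3 forms and C9-O3 breaks, while C2-N1 drops to a single bond. O3 was already joined to the methylene carbon, which is itself joined to C2, so the new bond from O3 closes a ring of three atoms in the product: an epoxide made of C2, the methylene carbon and O3. The formyl group thus passes from oxygen to nitrogen in the same step in which the epoxide closes.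

Energies need a convention before they are quoted: the level is B3LYP-D3(BJ)/def2-SVP in the gas phase and the energies are given in electronic energy, unless something else is named; a barrier is counted from the minimum at the reactant end of the path. The saddle point and the minima on both sides of it were optimised at B3LYP-D3(BJ)/def2-SVP, and each other level enters as a single point on those geometries.

Two questions are open. How high is the barrier of this formyl transfer? By how much does the number differ when the same stationary points are evaluated at another level?

The shift comes before the barriers. For the level named like the geometry's own but without the D3(BJ) term, going from B3LYP-D3(BJ)/def2-SVP to B3LYP/def2-SVP//B3LYP-D3(BJ)/def2-SVP, in electronic energy in the gas phase, moves the barrier, counted from the minimum at the reactant end of the path, by 0.7 kcal/mol, which counts as about the same.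

The barriers themselves come next, beginning with the geometry's own level: on the geometries optimised at B3LYP-D3(BJ)/def2-SVP, the saddle point's and those of the minima on both sides, the barrier in electronic energy above the minimum at the reactant end of the path in the gas phase comes to 75.4 kcal/mol at B3LYP-D3(BJ)/def2-SVP, 76.1 kcal/mol at B3LYP/def2-SVP and 74.4 kcal/mol at M06-2X/def2-TZVP.

The reaction energies are a separate matter, taken in the same order of levels. Between reactant and epoxide the calculation finds a 19.9 kcal/mol reaction energy in electronic energy between the minima at the two ends of the path at B3LYP-D3(BJ)/def2-SVP in the gas phase. The single points at the second level yield a 19.8 kcal/mol reaction energy in electronic energy between the minima at the two ends of the path at B3LYP/def2-SVP//B3LYP-D3(BJ)/def2-SVP in the gas phase. The single points at the third level yield a 14.9 kcal/mol reaction energy in electronic energy between the minima at the two ends of the path at M06-2X/def2-TZVP//B3LYP-D3(BJ)/def2-SVP in the gas phase.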